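`C=C[CH2:5][N+:1]([O-:8])=[CH2:3]`

We begin at the reactant end of the path, with each bond as drawn. On the board, N1 holds the formal positive charge and has three partners: O8 on a single bond with a formal negative charge, C3 on a double bond as a terminal methylene carbon, and C5 on a single bond. C5 is a methylene carbon of its own, and it carries the vinyl group. The change we want to follow is `C=C[CH2:5][N+:1]([O-:8])=[CH2:3]>>C=C[CH2:5][CH2:3][N:1]=[O:8]`.

Let us read across the arrow together. C5 leaves N1 and ends up on C3, and the formal charges on N1 and O8 are gone in the product. Bond by bond: C5-C3 forms, C5-N1 breaks, C3-N1 drops to a single bond, and N1-O8 rises to a double bond. So the carbon that bears the vinyl group travels from one end of C3-N1 to the other. At the transition state C5, N1 and C3 form a ring of three atoms, and N1-O8 lies outside it.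

Three things are open for us: where that transition state lies, what the bonds on C5 look like there, and how high it stands. For the heights we tell, barriers are counted from the minimum at the reactant end of the path; unless something else is named they are given in electronic energy, in the gas phase, at B3LYP-D3(BJ)/def2-SVP. For the bonds, charges are IAO charges and bond orders are Wiberg bond orders in the IAO basis.

Our eye goes to C5 and to its two bonds in this step, C5-N1 and C5-C3. 1% into the stretch of the path in which the bonds change, the electronic energy at B3LYP-D3(BJ)/def2-SVP in the gas phase stands at 9.3 kcal/mol above the minimum at the reactant end of the path; C5-C3 is 2.47 Å long (bond order 0.01), C5-N1 is 1.66 Å long (0.81).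

The path has a single stage. Where does the transition state lie? The transition state lies at 55% of the stretch of the path in which the bonds change. How far have C5-C3 and C5-N1 moved by then? The two forming and breaking bonds have made 52% of their change in bond order at the transition state, on average: by that measure (under 40% early, over 60% late) it is central; where it lies on the way, in per cent of the stretch, is another measure. And how do C5-C3 and C5-N1 stand at that saddle point, in lengths and bond orders? 55% into the stretch of the path in which the bonds change, the electronic energy at B3LYP-D3(BJ)/def2-SVP in the gas phase stands at 57.1 kcal/mol above the minimum at the reactant end of the path; C5-C3 is 2.31 Å long (bond order 0.34), C5-N1 is 2.16 Å long (0.28).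

What does it take to reach the saddle point? The climb comes out as a 57.1 kcal/mol barrier in electronic energy above the minimum at the reactant end of the path at B3LYP-D3(BJ)/def2-SVP in the gas phase. Right beside it we write a 60.6 kcal/mol barrier in electronic energy above the minimum at the reactant end of the path at ωB97M-V/def2-TZVP//B3LYP-D3(BJ)/def2-SVP in the gas phase.

Then we look once more at C5, with C5-C3 and C5-N1 on the other side of the saddle point. 74% into the stretch of the path in which the bonds change, the electronic energy at B3LYP-D3(BJ)/def2-SVP in the gas phase stands at 44.2 kcal/mol above the minimum at the reactant end of the path; C5-C3 is 2.09 Å long (bond order 0.67), C5-N1 is 2.26 Å long (0.10).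

The point at 74% of that stretch is not the path's end: its energy stands 39.7 kcal/mol above the minimum at the product end of the path. The calculation gives a reaction energy in electronic energy between the minima at the two ends of the path at B3LYP-D3(BJ)/def2-SVP in the gas phase that comes to 4.5 kcal/mol.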